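Each molecule on the left carries one chlorine and one hydrogen on its end carbon, next to a carbon that holds the oxygen: in `O=[C:2]=[CH:3]Cl` the chlorine stands on C3, beside C2, and in `O=[C:5]=[CH:4]Cl` it stands on C4, beside C5. The two reactants are the same compound, chloroketene, labelled apart. The right side is one molecule, `O=[C:2]1[C@@H:3](Cl)[C:5](=O)[C@@H:4]1Cl`. As drawn, from left to right, this step is a [2+2] cycloaddition of two ketenes to a cyclobutane-1,3-dione.

Two bonds form, and each joins a chlorine-bearing carbon of one reactant to the oxygen-bearing carbon of the other: C3-C5 is a new bond, and C2-C4 is a new bond. In the same step the double bond C3-C2 drops to a single bond, and C4-C5 drops to a single bond. No bond breaks. The new ring has four carbons, in the sequence C2, C3, C5, C4, with the carbonyl carbons C2 and C5 across from each other. C3 and C4 are stereocentres in the product as drawn.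

Everything here is at B3LYP-D3(BJ)/def2-SVP in the gas phase, the geometries and harmonic frequencies too; the class is one in which two molecules become one; a reaction energy here is the product side's energy less the reactant side's, taken between the separate, relaxed molecules of the two sides; free energies are for ideal gases at 298.15 K, each species at 1 atm. The correction of this step is +15.6 kcal/mol: its reaction energy is -33.0 kcal/mol in electronic energy and -17.4 kcal/mol in free energy. +13.2 kcal/mol is the entropy term by itself: two freely moving molecules have become one, which trades translation and rotation for vibration; beside the entropy term stands +2.4 kcal/mol of zero-point energy and thermal enthalpy. Class aside, over 22,021 computed steps in which two molecules become one, none larger than 28 non-hydrogen atoms, the corrections have their median at +18.1 kcal/mol; +16.1 kcal/mol to +19.7 kcal/mol holds four in five; without a class to go by, the estimate is the electronic reaction energy plus 18.1 kcal/mol, give or take 2.0 kcal/mol. That count is mostly of cycloadditions, though, and a whole class of any kind can lie outside its margin, often at about 15 kcal/mol. Within the class, over 52 counted steps, the correction has its median at +16.6 kcal/mol; +15.8 kcal/mol to +17.3 kcal/mol holds four of five; this step lies under that range. With the class known, add 16.6 kcal/mol to a further step's electronic reaction energy to get the one in free energy, with a margin of 0.8 kcal/mol (how far that range reaches from its median); both margins are on the correction between the two kinds of energy, neither on the level's own error. For this step the count of molecules alone leads to -14.9 kcal/mol, the calculation to -17.4 kcal/mol: a gap of 2.5 kcal/mol, outside the count's margin of 2.0 kcal/mol. By the class's median, -33.0 kcal/mol plus 16.6 kcal/mol, the estimate for this step is -16.4 kcal/mol: a gap of 1.0 kcal/mol to the computed -17.4 kcal/mol, outside the class's margin of 0.8 kcal/mol; on this step the class's rule is the closer of the two.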